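`CC[C@@H](C)[NH:4][CH:9]=O`

H4-H9 has to form, C9-H9 has to break, N4-H4 has to break and N4-C9 rises to a double bond, all in this reaction: `CC[C@@H](C)[NH:4][CH:9]=O>>CC[C@@H](C)[N:4]=[C:9]=O.[H][H]`. The class of this step gathers steps that start from one molecule, drawn from two public data sets and recomputed at one level, in each of which, as here, a hydrogen-hydrogen bond forms, a carbon-hydrogen bond breaks, a hydrogen-nitrogen bond breaks and a carbon-nitrogen single bond becomes a double bond. In the steps of one class the same bonds change and the same ones share an atom; the members have at most 8 non-hydrogen atoms.

The starting molecule is a formamide, `CC[C@@H](C)[NH:4][CH:9]=O`, neutral and drawn with no formal charge on any atom. N4 carries three groups: the hydrogen H4, the formyl carbon C9 and the branched carbon of a sec-butyl group. That branched carbon is a stereocentre, bearing a methyl group, an ethyl group and one hydrogen. C9 carries the hydrogen H9, a doubly bonded oxygen and N4, and N4 and C9 are joined by a single bond as drawn. H4 and H9 stand on these two neighbouring atoms. H4-H9, the new bond, is the whole of the hydrogen molecule `[H][H]`. The other product is the isocyanate `CC[C@@H](C)[N:4]=[C:9]=O`: C9 now bears two double bonds, one to N4 and one to the oxygen, and N4 bears that double bond and the sec-butyl group. At the saddle point the reacting atoms N4, C9, H9 and H4 form a ring of four atoms.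

In this class one molecule passes through the saddle point; its barriers here are measured from the minimum at the reactant end of the path, at B3LYP-D3(BJ)/def2-SVP, on that level's own geometries and harmonic frequencies, the gas ideal at 1 atm, 298.15 K. To reach a free energy of activation the electronic barrier is corrected for zero-point energy, for thermal enthalpy and, through minus the temperature times its change, for entropy. A correction of -7.2 kcal/mol leads from this step's barrier of 81.7 kcal/mol in electronic energy to 74.5 kcal/mol in free energy. -0.5 kcal/mol is the entropy term by itself: translation and nearly all rotation of the single molecule carry through to the saddle point unchanged. 50 steps of the class are counted: their median correction is -7.0 kcal/mol, and four of five run from -8.6 kcal/mol to -6.2 kcal/mol; this step's correction lies inside that range. Taking 7.0 kcal/mol off the electronic barrier of each of these steps gave the one in free energy to within 1.6 kcal/mol in at least four cases in five: the margin to keep. For this step the median correction gives 74.7 kcal/mol, the computed barrier 74.5 kcal/mol: a gap of 0.2 kcal/mol, inside the margin.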